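Take the structures as drawn, `O=C1CC[N+:4](=[CH2:3])[N-:2]1.COCC[C:1]#[CH:8]>>COCC[C:1]1=[CH:8][N:2]2C(=O)CC[N:4]2[CH2:3]1`, and ask which groups sit next to the reacting atoms. The left-hand molecule is a five-membered ring that holds a carbonyl group. In it, N2 carries the negative charge and is bonded to the carbonyl carbon. N4 carries the positive charge and is doubly bonded to C3, a methylene end. What sits on the alkyne? C8 carries a hydrogen and C1 carries the methoxyethyl chain. Which bonds must change? C3-C1 and N2-C8 form, and C3-N4 drops to a single bond. The triple bond between C1 and C8 appears as a double bond in the product.

As drawn, from left to right, this step is a 1,3-dipolar cycloaddition of an azomethine imine to an alkyne.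

What barrier would you expect from this? The forecaster reasoned that the carbonyl group would lower the energy of the dipole's orbitals. It expected the alkyne's filled orbital to interact mainly with the dipole's empty one. The forecaster judged that an unactivated alkyl alkyne would be only a moderate partner. It thought that the locked cyclic dipole and the terminal alkyne would keep the barrier in check. And the reaction energy? The forecaster reasoned that the dipole and the alkyne's pi bonds would be traded for two new sigma bonds. It expected the dipole's charge separation to be quenched. It also expected some offset from the dipole's lost stabilisation.

Now to the numbers. Note the convention: what follows is electronic energy at ωB97M-V/def2-TZVP on geometries from B3LYP-D3(BJ)/def2-SVP in the gas phase, with each barrier counted from the separated molecules, wherever nothing else is named. The climb comes out as a barrier that comes to 13.3 kcal/mol above the separated molecules, in electronic energy at ωB97M-V/def2-TZVP//B3LYP-D3(BJ)/def2-SVP in the gas phase. The blind forecast of 17.0 kcal/mol for the barrier in electronic energy above the separated molecules at ωB97M-V/def2-TZVP//B3LYP-D3(BJ)/def2-SVP in the gas phase turned out 3.7 kcal/mol too high.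

But which energy do you mean by "the barrier"? Go through the kinds in turn. The next kind brings a barrier that comes to 14.5 kcal/mol above the separated molecules, in electronic energy with zero-point energy at ωB97M-V/def2-TZVP//B3LYP-D3(BJ)/def2-SVP in the gas phase. The enthalpy of activation is the enthalpy difference between the transition state and the reactants: electronic energy, zero-point energy, thermal energy and the pressure-volume term. For that quantity you have a barrier that comes to 14.0 kcal/mol above the separated molecules, in enthalpy at ωB97M-V/def2-TZVP//B3LYP-D3(BJ)/def2-SVP in the gas phase. Free energy brings a barrier that comes to 27.3 kcal/mol above the separated molecules, in free energy (harmonic, 1 atm) at ωB97M-V/def2-TZVP//B3LYP-D3(BJ)/def2-SVP in the gas phase. Switching the standard state gives a barrier that comes to 25.4 kcal/mol above the separated molecules, in free energy (harmonic, 1 M) at ωB97M-V/def2-TZVP//B3LYP-D3(BJ)/def2-SVP in the gas phase. A separate treatment of the low modes yields a barrier that comes to 28.1 kcal/mol above the separated molecules, in free energy (low modes after Grimme, 1 atm) at ωB97M-V/def2-TZVP//B3LYP-D3(BJ)/def2-SVP in the gas phase. Its counterpart at the other standard state is a barrier that comes to 26.2 kcal/mol above the separated molecules, in free energy (low modes after Grimme, 1 M) at ωB97M-V/def2-TZVP//B3LYP-D3(BJ)/def2-SVP in the gas phase.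

From where do you count? A second starting point gives a barrier that comes to 19.4 kcal/mol above the complex of the two partners, in electronic energy at ωB97M-V/def2-TZVP//B3LYP-D3(BJ)/def2-SVP in the gas phase. Free energy from the same zero gives a barrier that comes to 21.2 kcal/mol above the complex of the two partners, in free energy (harmonic, 1 M) at ωB97M-V/def2-TZVP//B3LYP-D3(BJ)/def2-SVP in the gas phase.

Where does the step lead? The path has a reaction energy that comes to -48.8 kcal/mol between the minima at the two ends of the path, in electronic energy at ωB97M-V/def2-TZVP//B3LYP-D3(BJ)/def2-SVP in the gas phase. The geometry method has a reaction energy that comes to -48.8 kcal/mol between the minima at the two ends of the path, in electronic energy at B3LYP-D3(BJ)/def2-SVP in the gas phase. The two sides also show a reaction energy that comes to -56.3 kcal/mol between the separate, relaxed molecules of the two sides, in electronic energy at ωB97M-V/def2-TZVP//B3LYP-D3(BJ)/def2-SVP in the gas phase. The blind forecast of -44.0 kcal/mol for the reaction energy in electronic energy between the separate, relaxed molecules of the two sides at ωB97M-V/def2-TZVP//B3LYP-D3(BJ)/def2-SVP in the gas phase turned out 12.3 kcal/mol too high.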